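Notes to self, reading `[N-:3]=[N+:4]=[O:7].COC(=O)C1=CC(=O)[CH:6]=[CH:5]C1=O>>COC(=O)C1=CC(=O)[C@@H:6]2[N:3]=[N:4][O:7][C@@H:5]2C1=O` from the structures: C5 and C6 are bonded to each other, each carries one hydrogen, and each has one ketone carbonyl carbon as its other ring neighbour.

The step drawn here, read from left to right, is a 1,3-dipolar cycloaddition of nitrous oxide to an alkene.

Nitrous oxide, `[N-:3]=[N+:4]=[O:7]`, is a chain of three atoms, with N3 at one end, N4 in the middle and O7 at the other end. As drawn, N3 bears the formal negative charge and N4 the formal positive charge, and N4 has a double bond to each end. The alkene, `COC(=O)C1=CC(=O)[CH:6]=[CH:5]C1=O`, is a six-membered carbon ring with two ketone carbonyls and two ring double bonds, one of them between C5 and C6. A methyl ester sits on one carbon of the other ring double bond. That ester-bearing carbon lies two ring bonds from C5 and three ring bonds from C6, so the two alkene carbons are distinct as drawn.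

Between the two molecules, O7-C5 forms and N3-C6 forms. The oxygen end of nitrous oxide goes to the alkene carbon two ring bonds from the ester-bearing carbon, and the nitrogen end goes to the alkene carbon three ring bonds from it. O7-N4 drops to a single bond, and C5-C6 drops to a single bond.

The product has a new five-membered ring of C5, C6, N3, N4 and O7, fused to the six-membered ring through C5 and C6. C5 now bears oxygen and C6 bears nitrogen, each keeping its hydrogen, and both are stereocentres as drawn. The formal charges on N3 and N4 are gone.

Gas phase, electronic energies, barriers from the separated molecules; the geometries come from B3LYP-D3(BJ)/def2-SVP. At M06-2X/def2-TZVP this step's barrier is 32.9 kcal/mol, at ωB97M-V/def2-TZVP 29.5 kcal/mol: a move by -3.4 kcal/mol. For that change the class's median is -3.1 kcal/mol over 75 steps computed alike; eight of ten lie between -3.5 kcal/mol and -2.7 kcal/mol; this step lies inside that span. Add the class's median to a barrier at M06-2X/def2-TZVP: in eight of ten or more of these steps the sum lay within 0.4 kcal/mol of the barrier at ωB97M-V/def2-TZVP; on a next step of the class allow for as much. Tried on this step: 29.8 kcal/mol expected, 29.5 kcal/mol found at ωB97M-V/def2-TZVP: off by 0.3 kcal/mol, inside the allowance.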